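Bonds to make and break in `C[N:3]=[C:6]=[N:10]c1ccccn1.C[C:5](=[O:2])[OH:8]>>C/[N:3]=[C:6](/[NH:10]c1ccccn1)[O:2][C:5](C)=[O:8]`: N10-H8 forms, C6-O2 forms, O8-H8 breaks. The step drawn here, read from left to right, is an addition of a carboxylic acid to a carbodiimide over a ring of six, giving the O-acylisourea. Reading the drawing atom by atom: the acid's hydrogen H8 leaves O8 and ends up on N10, the nitrogen that carries the pyridyl ring. N3 keeps its methyl group. O2, the carbonyl oxygen of the acid, ends up on C6, the middle carbon of the carbodiimide. In the same step N10-C6 drops to a single bond, O2-C5 drops to a single bond, and C5-O8 rises to a double bond. The two oxygens of the acid trade places as drawn: the old hydroxyl oxygen is now the carbonyl oxygen, and the old carbonyl oxygen is now the link to C6.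

The saddle point and the minima on both sides were optimised at B3LYP-D3(BJ)/def2-SVP. Every other level in these notes is a single point on those geometries. A barrier is always a barrier at some level, so each number below keeps its level beside it. How high is the saddle point above the two separated molecules? How much energy does the step release? And how far apart do the levels put these numbers?

The level is B3LYP-D3(BJ)/def2-SVP in the gas phase, the energies are given in electronic energy and a barrier is counted from the separated molecules, unless something else is named. To begin, the calculation gives a barrier of 2.3 kcal/mol above the separated molecules, in electronic energy at B3LYP-D3(BJ)/def2-SVP in the gas phase. For the step as a whole, it has a reaction energy of -20.8 kcal/mol between the separate, relaxed molecules of the two sides, in electronic energy at B3LYP-D3(BJ)/def2-SVP in the gas phase.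

Now one basis set after another. Swapping the basis set alone, those geometries carry a barrier of 3.3 kcal/mol above the separated molecules, in electronic energy at B3LYP-D3(BJ)/6-31G(d)//B3LYP-D3(BJ)/def2-SVP in the gas phase. For the whole step, the same geometries carry a reaction energy of -21.1 kcal/mol between the separate, relaxed molecules of the two sides, in electronic energy at B3LYP-D3(BJ)/6-31G(d)//B3LYP-D3(BJ)/def2-SVP in the gas phase.

What about the next name on that basis set, the one with the dispersion term taken off? On those geometries it gives a barrier of 8.3 kcal/mol above the separated molecules, in electronic energy at B3LYP/6-31G(d)//B3LYP-D3(BJ)/def2-SVP in the gas phase. Its energy for the whole step is a reaction energy of -15.6 kcal/mol between the separate, relaxed molecules of the two sides, in electronic energy at B3LYP/6-31G(d)//B3LYP-D3(BJ)/def2-SVP in the gas phase. With B3LYP-D3(BJ)/def2-SVP as the reference, B3LYP/6-31G(d)//B3LYP-D3(BJ)/def2-SVP gives a barrier, counted from the separated molecules, that is 6.0 kcal/mol higher, in electronic energy in the gas phase.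

Last comes a different functional on a different basis set, both swapped at once. The same geometries carry a barrier of 9.7 kcal/mol above the separated molecules, in electronic energy at ωB97X-D/def2-TZVP//B3LYP-D3(BJ)/def2-SVP in the gas phase. For the whole step, it comes to a reaction energy of -15.6 kcal/mol between the separate, relaxed molecules of the two sides, in electronic energy at ωB97X-D/def2-TZVP//B3LYP-D3(BJ)/def2-SVP in the gas phase. With B3LYP-D3(BJ)/def2-SVP as the reference, ωB97X-D/def2-TZVP//B3LYP-D3(BJ)/def2-SVP gives a barrier, counted from the separated molecules, that is 7.4 kcal/mol higher, in electronic energy in the gas phase.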